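`[N-:7]=[N+:9]=[O:4].O=C(OCc1ccccc1)[CH:1]=[CH2:8]`

Note to self, reading the drawings. On the alkene partner, C1 carries the ester group and one hydrogen, and C8 is a plain methylene end with two hydrogens. The other partner, nitrous oxide, is a chain of three atoms, N7, N9 and O4, with no hydrogen on it: the negative formal charge sits on the end atom N7, the positive formal charge on the middle atom N9, and O4 is the other end. The whole step is `[N-:7]=[N+:9]=[O:4].O=C(OCc1ccccc1)[CH:1]=[CH2:8]>>O=C(OCc1ccccc1)[C@@H:1]1[O:4][N:9]=[N:7][CH2:8]1`. The step drawn here, read from left to right, is a 1,3-dipolar cycloaddition of nitrous oxide to an alkene.

The alkene partner is the benzyl ester of acrylic acid. Its double bond runs between C1 and C8, and C1 is bonded to the carbonyl carbon of the ester. The ester oxygen carries a methylene group and then a phenyl ring, and all of that is drawn unchanged across the arrow. Nitrous oxide is drawn with two double bonds, one between N7 and N9 and one between N9 and O4.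

Two bonds form, O4-C1 and N7-C8. The oxygen end of the chain binds the carbon that bears the ester group, and the nitrogen end binds the methylene end. O4-N9 drops to a single bond. C1-C8 drops to a single bond. The bond between N7 and N9 is drawn double on both sides of the arrow. At the transition state the reacting atoms form a ring of five atoms, and the ester carbonyl group is s-cis to the reacting C1-C8 double bond.

New in the product is a five-membered ring with three heteroatoms in a row. C1 now bears O4 beside its ester group and hydrogen, and it is a stereocentre as drawn. The formal charges on N7 and N9 are gone.

Both barriers count from the separated molecules, at B3LYP-D3(BJ)/def2-SVP in the gas phase, with geometries and harmonic frequencies of that level; in this class two molecules meet at the saddle point. Added here is the change in zero-point energy, the energy that a molecule's vibrations keep even at absolute zero. The barrier goes from 23.1 kcal/mol in electronic energy to 24.1 kcal/mol with zero-point energy: by +1.0 kcal/mol. Four in five of 76 counted reactions of the class show a correction from +0.5 kcal/mol to +1.1 kcal/mol, median +0.8 kcal/mol. What to try on a further reaction of the class: add 0.8 kcal/mol, allow a margin of 0.3 kcal/mol; at least four cases in five stayed inside that. Here: 23.9 kcal/mol by the sum, 24.1 kcal/mol by the calculation: 0.2 kcal/mol apart, inside the margin.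

How often such an estimate holds was counted on some computed cases of the class; for further cases it may hold less often.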